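Notes to self on this step, so I can rebuild it from the drawing alone.

Reaction as drawn: `C[C:6]#[N+:8][S-:7].CO[C:2]1=[CH:4]CCC1=O>>CO[C@@:2]12C(=O)CC[C@@H:4]1[C:6](C)=[N:8][S:7]2`. On the left partner, C6 carries a methyl group and is triple-bonded to N8, and N8 is joined to S7, which ends the chain. N8 has the formal plus and S7 the formal minus, so this is a nitrile sulfide, three heavy atoms in a row. The right partner is a cyclopentenone with five carbons in its ring. C2 carries the methoxy group and is bonded to the ketone carbon. C4 is the other alkene carbon, with one hydrogen and a ring methylene on it. So the two alkene ends differ: C2 has no hydrogen, C4 has one.

Which end meets which? The product answers that. C6 is bonded to C4 and S7 to C2, so the methyl-bearing carbon joins the hydrogen-bearing alkene carbon and the sulfur joins the methoxy-bearing one. Two bonds form, C6-C4 and S7-C2. C4-C2 drops to a single bond. C6-N8 is drawn triple on the left and double on the right. The nitrogen-sulfur bond is single on both sides as drawn. C2 ends with four neighbours other than hydrogen: the methoxy oxygen, the ketone carbon, C4 and S7. C4 keeps its hydrogen. The product is a bicycle, the old carbon ring with a five-membered ring holding sulfur and nitrogen fused onto it, and it carries no formal charges.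

What does it cost to reach the saddle point of this step?

No structure was relaxed in a solvent: each number there rests on single points at the gas-phase geometries and is set against the gas phase; energies are electronic, at B3LYP-D3(BJ)/def2-SVP, the barrier counted from the complex of the two partners; 0.5 kcal/mol or less counts as about the same. The calculation gives this step a barrier of 9.6 kcal/mol in the gas phase. With the conductor-like model, acetonitrile raises the barrier by 1.0 kcal/mol; toluene raises it by 0.5 kcal/mol: the second counts as about the same as in the gas phase. The methoxy group stands on C2, the carbon that takes S7. With SMD, acetonitrile raises the barrier by 1.4 kcal/mol; toluene raises it by 1.2 kcal/mol. Between the conductor-like model and SMD the barrier differs most for toluene: by 0.7 kcal/mol, SMD's being the higher. The ketone bonded to C2 is still a ketone in the product. The charges are IAO charges. The labelled atoms are, as drawn, the alkene carbons C2 and C4 of the ring and C6, N8 and S7 of the nitrile sulfide: C6-C4 and S7-C2 form at them, C4-C2 drops to a single bond, and C6-N8 goes from triple to double. The labelled atoms bear about as much charge, whatever its sign, at the transition state as at the reactant end of the path. Take 100 steps computed alike whose labelled atoms bear about as much charge, signs aside, at the transition state: acetonitrile in the conductor-like model lowers the barrier in 51 of them, leaves it about the same in 33 and raises it in 16; this step is among the 16 with the higher barrier; in SMD acetonitrile raises this step's barrier.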